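Take nothing on trust and start at the reactant end of the path, with the structures alone: `CS(=O)(=O)[N:9]=[N+:6]=[N-:1].CC(=O)[C:5](C)=[CH2:7]>>CC(=O)[C@:5]1(C)[N:9](S(C)(=O)=O)[N:6]=[N:1][CH2:7]1`. As drawn, from left to right, this step is a 1,3-dipolar cycloaddition of an azide to an alkene.

Look at what is actually drawn. On the left stand two molecules. In one, N9 carries a methylsulfonyl group and is joined to N6, and N6 to N1, a chain of three nitrogens with a positive formal charge on N6 and a negative one on N1. In the other, C5 carries a methyl group and an acetyl group and is doubly bonded to C7, a methylene end. On the right stands one molecule with a ring of five atoms: C5, N9, N6, N1 and C7 in turn, and neither formal charge remains.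

Count what the drawing demands. Two bonds form, N9-C5 and N1-C7. N9-N6 drops to a single bond, and C5-C7 drops to a single bond. The drawing pairs N9 with C5 and N1 with C7, so the carbon with the two substituents ends up bound to the nitrogen that bears the methylsulfonyl group, and the methylene end to the terminal nitrogen.

Distances and energies lie outside the drawing, and those are what a sceptic asks for next. Unless the sentence names something else, read every energy as electronic energy at B3LYP-D3(BJ)/def2-SVP in the gas phase and every barrier as measured from the complex of the two partners. The bond orders are of Wiberg's kind, in the IAO basis. How far apart do N9 and C5, and N1 and C7, stand at the opening of the stretch that matters? In the calculation, at 1% of the stretch of the path in which the bonds change, the electronic energy at B3LYP-D3(BJ)/def2-SVP in the gas phase is 9.3 kcal/mol above the complex of the two partners, with N9-C5 at 2.54 Å (bond order 0.04), N1-C7 at 2.56 Å (0.06).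

The atoms to watch stay N9, C5, N1 and C7. Where does the transition state lie? The transition state is reached at 42% of the stretch of the path in which the bonds change. And how high is it? For the climb, the calculation finds a 17.9 kcal/mol barrier at B3LYP-D3(BJ)/def2-SVP in the gas phase, in electronic energy, above the complex of the two partners. Beside it, the same saddle point carries a 22.8 kcal/mol barrier at ωB97M-V/def2-TZVP//B3LYP-D3(BJ)/def2-SVP in the gas phase, in electronic energy, above the complex of the two partners. By bond order, does that saddle point count as early or late? The two forming bonds have made 35% of their change in bond order at the transition state, on average: by that measure (under 40% early, over 60% late) it is early; where it lies on the way, in per cent of the stretch, is another measure. Along the path the bonds change in one stage.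

Back to N9-C5 and N1-C7: what do they look like toward the close of the stretch? Along the computed path, at 98% of the stretch of the path in which the bonds change, the electronic energy at B3LYP-D3(BJ)/def2-SVP in the gas phase is 7.9 kcal/mol below the complex of the two partners, with N9-C5 at 1.62 Å (bond order 0.84), N1-C7 at 1.48 Å (0.98). The path goes on beyond the point at 98% of that stretch: the energy there is still 9.8 kcal/mol above the minimum at the product end of the path. The calculation gives a reaction energy of -17.7 kcal/mol at B3LYP-D3(BJ)/def2-SVP in the gas phase, in electronic energy, between the minima at the two ends of the path.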